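Read the groups off this drawing first: `CO[C:2]1=[C:3](OC)[C@@H:7](F)[C:4]1=O>>CO[C:2](/[C:3](OC)=[CH:7]/F)=[C:4]=O`. On the left you have a four-membered ring with a carbonyl group in it. Now go round the ring atom by atom. C2 carries a methoxy group, and so does its neighbour C3; the drawn double bond joins those two carbons. What sits on C7, the next atom along from C3? A fluorine and a hydrogen, and this is the one saturated ring carbon. C4 is the carbonyl carbon, and it closes the ring by bonding to both C7 and C2. On the right of the arrow the ring has gone. C2 still holds its methoxy group and now belongs to a ketene unit, with C4 in the middle of that unit between C2 and the oxygen. C3 still holds its methoxy group as well, and C7 still holds its fluorine and its hydrogen.

Which bonds must change? C4-C7 breaks, and no new bond forms. C4-C2 rises to a double bond, C3-C7 rises to a double bond, and C2-C3 drops to a single bond. As drawn, from left to right, this step is an electrocyclic ring opening of a cyclobutenone to a vinylketene.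

What would you predict from these structures alone, with no computer at hand? The forecaster reasoned that fluorine at C7 should turn outward while the hydrogen turned inward, because its filled orbitals would otherwise interfere with the breaking bond. It reasoned that this sense of turning should be the easier one, so the barrier should be on the low side. The forecaster expected the methoxy group on C2 to stabilize the product somewhat and to ease the opening mildly. The forecaster inferred a definite figure for the barrier from these arguments. The forecaster expected the vinylketene to lie below or near the reactant, so the transition state should be displaced toward neither end. One would expect the transition state to be central, with the breaking bond stretched and the ketene unit not yet linear. The forecaster concluded that a path with no intermediate should run in one stage.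

Now follow the path from the reactant end. What follows is electronic energy at B3LYP-D3(BJ)/def2-SVP in the gas phase wherever nothing else is named, with each barrier counted from the minimum at the reactant end of the path. Bond orders are Wiberg bond orders in the IAO basis and charges are IAO charges. Watch one thing to begin with: the distance between C4 and C7, and the bond order that goes with it. At 3% of the stretch of the path in which the bonds change the electronic energy at B3LYP-D3(BJ)/def2-SVP in the gas phase is 8.5 kcal/mol above the minimum at the reactant end of the path, with C4-C7 at 1.62 Å (bond order 0.84). How does that bond look at the next stop along the path? At 49% of that stretch the energy is 25.0 kcal/mol, with C4-C7 at 2.03 Å (bond order 0.53). The point at 49% of that stretch is not the path's end: its energy stands 4.9 kcal/mol above the minimum at the product end of the path. The calculation finds a reaction energy of 20.1 kcal/mol in electronic energy between the minima at the two ends of the path at B3LYP-D3(BJ)/def2-SVP in the gas phase. At this level and between these minima, the forecast that the vinylketene would lie below or near the reactant does not hold: the vinylketene lies higher.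

How high is the top of the climb? The summit carries a barrier of 27.2 kcal/mol in electronic energy above the minimum at the reactant end of the path at B3LYP-D3(BJ)/def2-SVP in the gas phase. Beside it stands a barrier of 31.8 kcal/mol in electronic energy above the minimum at the reactant end of the path at ωB97M-V/def2-TZVP//B3LYP-D3(BJ)/def2-SVP in the gas phase. For the height, the blind forecast of 27.0 kcal/mol for the barrier in electronic energy above the minimum at the reactant end of the path at B3LYP-D3(BJ)/def2-SVP in the gas phase was 0.2 kcal/mol too low, which counts as a hit.

At what point does the breaking bond reach its midpoint? C4-C7 is half changed at 53% of the stretch of the path in which the bonds change. And where does the transition state lie? The transition state comes at 63% of that stretch. On that position, the blind forecast that the transition state would be central does not hold: judged by how far the bond changes have come, the transition state is late. And the shape of the path? The forecast that the path would run in one stage holds: the path runs in one stage.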